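Look at this step with me: `c1(/C=N/O[C@H]2C[N:8](C(C)C)CC2)c(OC)cccc1.O=C(NC)[CH2:1][Cl:7]>>CNC(=O)[CH2:1][N@+:8]1(C(C)C)CC[C@@H](O/N=C/c2ccccc2OC)C1.[Cl-:7]`.

The first thing the forecaster thought was that two neutral partners would turn into a pair of separated charges. It reasoned that creating those charges would be costly, with only their mutual attraction to steady them. As drawn, the step is a halide displacement at carbon by a tertiary amine. Now read the drawing. N8 is the ring nitrogen and carries the isopropyl group. C1 is the methylene carbon between the amide carbonyl and Cl7. N8-C1 forms and C1-Cl7 breaks. In the product N8 bears four carbon groups and a positive charge.

What did the forecaster think would help? It expected the amide carbonyl to activate C1. It also expected the amide hydrogen to lean toward the leaving chloride and hold it. The forecaster pictured N8 as a strong, tied-back nucleophile. And what should work against all that? The forecaster reasoned that the isopropyl group would obstruct the approach and would raise the barrier. The forecaster judged that these opposing pulls would net out to one figure for the barrier.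

You should ask about the geometry too. The forecaster expected a late, charge-separated transition state, with C1-Cl7 stretched well beyond its normal length. It expected N8-C1 to be clearly longer than the final bond, with the isopropyl group keeping it somewhat long.

Now turn to the calculation. Both geometries and energies stem from a neural network potential, OrbMol v2. Keep this convention in mind: barriers start from the two partners' complex, in gas-phase free energy (1 atm, 298 K, Grimme's treatment of low modes), if nothing else is said.

How high is the climb? It comes out as a barrier of 32.8 kcal/mol. The blind forecast of 25.0 kcal/mol for the barrier lies 7.8 kcal/mol under the calculated value. The path began from one initial conformer.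

What does the saddle point look like? The three reacting atoms show an angle N8-C1-Cl7 of 169° in the transition structure. Next come the bonds, and one definition: the charges and the Wiberg bond orders were taken from GFN2-xTB. The saddle point carries N8-C1 with a bond order of 0.36 in the transition structure and C1-Cl7 with a bond order of 0.50. By these bond orders, the saddle point lies earlier than the forecaster expected.

How long are the two bonds there? Begin with the bond that breaks. Side by side, the two pictures give C1-Cl7 at 1.79 Å at the reactant end of the path and C1-Cl7 measuring 2.31 Å at the saddle point. The forecast of 2.40 Å for C1-Cl7 is 0.09 Å longer than the calculated value.

And the bond that forms? Here the two pictures show N8-C1 of length 1.51 Å at the product end and N8-C1 measuring 2.04 Å in the transition structure. The guess of 2.00 Å for N8-C1 is 0.04 Å shorter than the calculated value. The potential was fitted to ωB97M-V with def2-TZVPD.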